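`C[C@@H:9](c1ccc([N+](=O)[O-])cc1)[CH2:8][O:2][CH:5]=[O:7]>>C[C:9](c1ccc([N+](=O)[O-])cc1)=[CH2:8].[O:2]=[CH:5][OH:7]`

`COC[C@@H:9](C)[CH2:8][O:2][CH:5]=[O:7]>>COC[C:9](C)=[CH2:8].[O:2]=[CH:5][OH:7]`

One class holds both reactions shown: taken from left to right as drawn, either one is an ester pyrolysis (syn elimination of an acid from a carboxylic or carbonic ester).

One group is swapped between the two structures, the one on C9: a 4-nitrophenyl group in the 4-nitrophenyl member, a methoxymethyl group in the methoxymethyl member. Left-hand side, both members: one molecule, a formate ester. C8 is a methylene carbon bonded to C9 and O2, O2 is bonded to the formyl carbon C5, C5 is double-bonded to O7, and C9 carries H9. Right-hand side, both members: two molecules, an alkene and formic acid. The alkene contains C9 and C8, with C8 as its methylene end; the acid contains O2, C5, O7 and H9.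

New on the right-hand side is the H9-O7 bond. Gone are the H9-C9 bond and the C8-O2 bond. C9-C8 rises to a double bond, O2-C5 rises to a double bond, and C5-O7 drops to a single bond.

The swapped group sits directly on C9 on both sides, and C9 is one of the atoms whose bonds change. It is attached to a saturated carbon on the left-hand side and to an alkene carbon on the right-hand side. In the 4-nitrophenyl member, a ring carbon is the atom bonded to C9, and the nitro group stands para to that carbon. In the methoxymethyl member, a methylene carbon is the atom bonded to C9, and the ether oxygen is attached to that methylene carbon.

What is compared throughout is the electronic reaction energy at B3LYP-D3(BJ)/def2-SVP; reaction energies are ranked with their signs, the more negative being the lower, and not ranked at 1.0 kcal/mol or less apart; right-hand side less left-hand side, taken between the separate, relaxed molecules of the two sides: that is either member's reaction energy; the structures of reactants and products were optimised once, in the gas phase, and both media use them.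

In the gas phase the reaction energy of the 4-nitrophenyl member is 16.4 kcal/mol and that of the methoxymethyl member 19.9 kcal/mol: the 4-nitrophenyl member is lower in reaction energy by 3.5 kcal/mol.

For the reaction energy in a conductor-like polarizable continuum model of toluene the calculation returns 14.9 kcal/mol for the 4-nitrophenyl member and 18.0 kcal/mol for the methoxymethyl member; the two differ by 3.1 kcal/mol, with the 4-nitrophenyl member the lower.

The difference, the methoxymethyl member's reaction energy less the 4-nitrophenyl member's, is what a formal exchange would cost or give: the methoxymethyl member's reaction forwards together with the 4-nitrophenyl member's backwards.

The shifts from the gas phase to the conductor-like model of toluene are -1.5 kcal/mol (the 4-nitrophenyl member) and -1.9 kcal/mol (the methoxymethyl member); the difference reads +3.5 kcal/mol in the gas phase and +3.1 kcal/mol in the conductor-like model of toluene and so changes by 0.4 kcal/mol.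

Within the class (204 counted pairs from 220 reactions), by size, reaction energies shift by 1.7 kcal/mol in the median and differences change by 0.2 kcal/mol; eight in ten differences change by no more than 0.4 kcal/mol; ranking is possible in the gas phase for 128 pairs: in the conductor-like model of toluene the ranking comes out the same in 124, opposite in none, too close to call in 4; the pairs counted for the class include this pair.

If a pair is a new one of this class, take the difference as it stands in the gas phase and use that value in the conductor-like model of toluene: eight pairs out of ten stay within 0.4 kcal/mol; the lower member stays the lower in 124 of 128 pairs that can be ranked; single reaction energies are shifted at least twice as much, 1.7 kcal/mol against 0.2 kcal/mol in the median; the accuracy of the continuum model is not what these counts test.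

For this pair the rule is off by 0.4 kcal/mol, a miss within the 0.4 kcal/mol that covers eight pairs in ten; the ranking is the same both times: the 4-nitrophenyl member lies lower in the gas phase and in the conductor-like model of toluene.

How often such an estimate holds was counted on some computed cases of the class; for further cases it may hold less often.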